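The groups on and next to the reacting atoms can be read from the drawing of `COC(=O)[N-:8][N+:1](C)=[CH2:4].CC[C:9]#[C:6]C>>CC[C:9]1=[C:6](C)[N:8](C(=O)OC)[N:1](C)[CH2:4]1`: a methoxycarbonyl group on N8, a methyl group on N1, two hydrogens on C4, a methyl group on C6 and an ethyl group on C9. As drawn, from left to right, this step is a 1,3-dipolar cycloaddition of an azomethine imine to an alkyne.

The azomethine imine `[CH2:4]=[N+:1](C)[N-:8]C(=O)OC` is a three-atom chain of C4, N1 and N8, and it carries two formal charges as drawn. N1 has the positive charge and a double bond to C4, while N8 has the negative charge and a single bond to N1. The carbonyl carbon of the methoxycarbonyl group is bonded directly to N8, and N8 bears no hydrogen. The alkyne `C[C:6]#[C:9]CC` is an uncharged open chain with an internal triple bond between C9 and C6: each of these two carbons bears one alkyl group and no hydrogen.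

The two ends of the chain meet the two ends of the triple bond. C4-C9 forms at the carbon with the ethyl group, and N8-C6 forms at the carbon with the methyl group. C4-N1 drops to a single bond, and C9-C6 drops to a double bond. The uncharged product `CC[C:9]1=[C:6](C)[N:8](C(=O)OC)[N:1](C)[CH2:4]1` holds a new five-membered ring, in which the nitrogen with the methoxycarbonyl group is bonded to the alkene carbon with the methyl group, and the methylene carbon C4 is bonded to the alkene carbon with the ethyl group.

Counted from the separated molecules: electronic energies, gas phase, geometries from B3LYP-D3(BJ)/def2-SVP throughout. This step's barrier is 11.7 kcal/mol at B3LYP/def2-SVP and 3.2 kcal/mol at B3LYP-D3(BJ)/def2-SVP: it moves by -8.5 kcal/mol. The class's own record, 53 steps computed alike: a median move of -7.6 kcal/mol, eight of ten from -9.3 kcal/mol to -6.8 kcal/mol: this step lies inside that span. What to allow for on a next step of this class computed alike: 1.7 kcal/mol around the barrier at B3LYP/def2-SVP with the class's median added, as in eight of ten or more of these steps. For this step too the sum came within the allowance: 4.1 kcal/mol, 0.9 kcal/mol from its barrier at B3LYP-D3(BJ)/def2-SVP.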